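Question: how high is the barrier when ethylene adds across the chlorinated cyclic diene, how long are the two forming bonds at the saddle point, and where on the path does that saddle point lie?

The forecaster could see the drawn structures, the list of bonds that change, and the level and medium asked for; it could see nothing of the calculation itself. As drawn, partner A is `Cl[C:4]1=[CH:3]CC[CH:1]=[CH:2]1`, which bears C1, C2, C3 and C4, and partner B is `[CH2:7]=[CH2:5]`, which bears C5 and C7. C3-C7 forms and C1-C5 forms, which gives the bridged bicyclic product `Cl[C:4]1=[CH:2][C@H:1]2CC[C@@H:3]1[CH2:7][CH2:5]2`. The chlorine atom is bonded to C4, the neighbour of C3, and the reacting atoms make a ring of six atoms at the transition state.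

The forecaster reasoned that the ring keeps the diene in its reactive arrangement, so that no conformational price would be paid. It thought that joining two separate molecules into one ordered arrangement should cost entropy in a free energy. The forecaster judged ethylene to be unactivated, and it expected a poor orbital match with it. From these points the forecaster inferred its value for the barrier. For the lengths, the forecaster argued that lone-pair donation from chlorine would put greater orbital amplitude on C1 than on C3, which is probably mistaken, since such donation favours C3 in the diene's HOMO. It thought that the inductive pull of chlorine should discourage bonding at C3. C1-C5 was therefore expected to be the tighter of the two contacts, and C3-C7 was expected to be the wider one. The forecaster pictured both contacts as still long and the diene carbons as only partly pyramidalized, so it expected a central transition state.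

Now the calculation, geometry first. The optimised saddle point has a C3-C7 distance of 2.25 Å at the transition state. The forecast of 2.30 Å for C3-C7 was 0.05 Å too long, which counts as a hit. At the other end of the diene it has a C1-C5 distance of 2.30 Å. For this second contact, the forecast of 2.22 Å for C1-C5 was 0.08 Å too short, which counts as a hit.

Next comes the question of how far the bonding has come, and for that a convention is needed: charges are IAO charges and bond orders are Wiberg bond orders in the IAO basis, at B3LYP-D3(BJ)/def2-SVP. In these terms, C3-C7 has covered 35% of the way to its product bond order at the transition state, and C1-C5 has covered 33% of the way to its product bond order. On the place of the saddle point along the path, the blind forecast that the transition state would be central does not hold: the saddle point is early.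

The height remains. Throughout, energies are given in free energy (harmonic, 1 M) at ωB97M-V/def2-TZVP//B3LYP-D3(BJ)/def2-SVP in the gas phase, unless something else is named, and a barrier is counted from the separated molecules. With the geometries fixed, the height changes from one method to another: keeping the structures of the saddle point and of the minima on both sides as B3LYP-D3(BJ)/def2-SVP gave them, the barrier in free energy (harmonic, 1 M) above the separated molecules in the gas phase is 27.0 kcal/mol at B3LYP-D3(BJ)/def2-SVP, 35.2 kcal/mol at B3LYP/6-31G(d), 26.6 kcal/mol at B3LYP-D3(BJ)/6-31G(d), 29.3 kcal/mol at M06-2X/6-31G(d) and 33.5 kcal/mol at ωB97M-V/def2-TZVP. Regarding that final value, the blind forecast of 32.0 kcal/mol for the barrier in free energy (harmonic, 1 M) above the separated molecules at ωB97M-V/def2-TZVP//B3LYP-D3(BJ)/def2-SVP in the gas phase was 1.5 kcal/mol too low, which counts as a hit.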